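Notes to self on one alkyl shift. What the forecaster could see: the two drawn structures, which bonds change, the level and the medium. What it could not see: any number from the calculation.

The structures. The reactant is `C=[C:3]([C:9](N)=[O:7])[CH2:1]C`, the product `C=[C:3]=[C:9](N)[O:7][CH2:1]C`. In the reactant the methylene carbon C1 of the ethyl group is bonded to C3, and C3 carries the amide carbon C9, which is double-bonded to O7. In the product C1 is bonded to O7. Between the two pictures C1-C3 breaks and C1-O7 forms. C9-C3 rises to a double bond and C9-O7 drops to a single bond. The reacting atoms C1, C3, C9 and O7 make a ring of four atoms at the transition state.

The forecast, retold briefly. The forecaster pictured C1 bridging C3 and O7 in a tight four-centre arrangement. It reasoned that a saturated carbon would bond poorly to two partners at once, and that an alkyl group should therefore be a poor migrating group next to hydrogen. It also thought that the shift would be orbitally disfavoured in so small a ring. From these points the forecaster expected a very high barrier. The forecaster judged that the product would cost energy against the conjugated amide, and it expected this to push the transition state toward the product side, that is, a late one. For the geometry, the forecaster expected the breaking bond to be substantially stretched and the forming bond to be well made but still long. It guessed that the two distances would lie close to each other, with the carbon-carbon one the longer.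

Now the calculation, geometry before energy. The saddle point shows 2.08 Å for C1-O7 and 2.48 Å for C1-C3 at the transition state. These distances lie further apart than the forecaster guessed. A word on definitions for what comes next: by bond order is meant the Wiberg bond order in the IAO basis, by charge the IAO charge, at B3LYP-D3(BJ)/def2-SVP on the data set's geometries. At the four-membered ring the calculation gives C1-O7 with a bond order of 0.36 at the transition state and C1-C3 with a bond order of 0.38. The two bonds that only shift in order appear as C9-C3 with a bond order of 1.17 and C9-O7 with a bond order of 1.42. On how much of its change each bond shows: C1-O7 stands at 39% of its change in bond order, and C1-C3 stands at 63% of its change in bond order. Comparing the two in that one picture: at the transition state, C1-C3 is further along than C1-O7. For the pair, on average the two forming and breaking bonds stand at 51% of their change in bond order at the transition state. The charges come out as C1 with a charge of -0.08 e, C3 with a charge of -0.29 e and O7 with a charge of -0.45 e.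

Next the energies, with the convention noted once: what follows is electronic energy at B3LYP-D3/TZVP in the gas phase wherever nothing else is named, with each barrier counted from the reactant as the data set optimised it on its own. The RGD1 data set gives the energies, at B3LYP-D3/TZVP; ours, on the set's geometries, are the bond orders and charges, at B3LYP-D3(BJ)/def2-SVP; the set assigned the saddle point to this reaction with a trained classifier, and it reports no path followed from it at a DFT level. For the forward step the calculation gives a 97.3 kcal/mol barrier in electronic energy at B3LYP-D3/TZVP in the gas phase (above the reactant as the data set optimised it on its own). Between the two sides it gives a 49.8 kcal/mol reaction energy in electronic energy at B3LYP-D3/TZVP in the gas phase (between the molecules of the two sides, each as the data set optimised it on its own). For the way back it gives a reverse barrier in electronic energy at B3LYP-D3/TZVP in the gas phase (above the product as the data set optimised it on its own) that comes to 47.5 kcal/mol.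

Verdicts, item by item. On the barrier: the blind forecast of 72.0 kcal/mol for the barrier in electronic energy at B3LYP-D3/TZVP in the gas phase (above the reactant as the data set optimised it on its own) came out 25.3 kcal/mol too low. On the position of the saddle point: the blind forecast that the transition state would be late does not hold: the saddle point is central. On the forming bond: the blind forecast of 1.98 Å for C1-O7 at the transition state came out 0.10 Å too short, which counts as a hit. On the breaking bond: the forecast of 2.10 Å for C1-C3 came out 0.38 Å too short.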